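The bonds to be made in `CCOC(=O)[c:10]1[n:9][n:3][cH:4][n:11][n:2]1.[CH:1]#[CH:7]>>CCOC(=O)[C@@:10]12[N:9]=[N:3][C@@H:4]([N:11]=[N:2]1)[CH:7]=[CH:1]2` are C10-C1 and C4-C7, and no bond is lost outright. As drawn, from left to right, this step is a Diels-Alder reaction of an azine with an alkyne. The six-membered ring of the reactant holds two carbons and four nitrogens: C10, which carries the ester group, and C4 lie across the ring from each other, with the nitrogens between them in two pairs. C1 joins C10 and C7 joins C4, so a two-carbon bridge spans the ring. The remaining changes can be read off the drawn product. C10-N9, C10-N2, N3-C4 and N11-C4 each drop to a single bond, N9-N3 and N2-N11 each rise to a double bond, and the triple bond C1-C7 becomes a double bond. C10 and C4 end up as bridgeheads linked by three two-atom bridges.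

The saddle point and the minima on both sides were optimised at B3LYP-D3(BJ)/def2-SVP, and each other level named here is a single point on those structures. How high does the saddle point lie, how much energy separates the two sides, and how far does each number shift from level to level on this set of structures? What follows is electronic energy at B3LYP-D3(BJ)/def2-SVP in the gas phase, with each barrier counted from the separated molecules, wherever nothing else is named. For the step as optimised, the calculation reaches a barrier that comes to 10.4 kcal/mol above the separated molecules, in electronic energy at B3LYP-D3(BJ)/def2-SVP in the gas phase. The two sides of the reaction stand apart by a reaction energy that comes to -46.5 kcal/mol between the separate, relaxed molecules of the two sides, in electronic energy at B3LYP-D3(BJ)/def2-SVP in the gas phase.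

The single points begin with M06-2X/6-31G(d). Here the saddle point carries a barrier that comes to 11.3 kcal/mol above the separated molecules, in electronic energy at M06-2X/6-31G(d)//B3LYP-D3(BJ)/def2-SVP in the gas phase. The two sides are separated by a reaction energy that comes to -49.5 kcal/mol between the separate, relaxed molecules of the two sides, in electronic energy at M06-2X/6-31G(d)//B3LYP-D3(BJ)/def2-SVP in the gas phase. From B3LYP-D3(BJ)/def2-SVP to M06-2X/6-31G(d)//B3LYP-D3(BJ)/def2-SVP the barrier, counted from the separated molecules, moves by 0.9 kcal/mol: the two values count as about the same; both barriers are in electronic energy in the gas phase.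

Next come PBE0-D3(BJ)/def2-SVP and PBE0-D3(BJ)/def2-TZVP: one functional, two basis sets. The opening member of this pair gives a barrier that comes to 7.1 kcal/mol above the separated molecules, in electronic energy at PBE0-D3(BJ)/def2-SVP//B3LYP-D3(BJ)/def2-SVP in the gas phase. Beside it stands a reaction energy that comes to -55.8 kcal/mol between the separate, relaxed molecules of the two sides, in electronic energy at PBE0-D3(BJ)/def2-SVP//B3LYP-D3(BJ)/def2-SVP in the gas phase. From B3LYP-D3(BJ)/def2-SVP to PBE0-D3(BJ)/def2-SVP//B3LYP-D3(BJ)/def2-SVP the barrier, counted from the separated molecules, falls by 3.3 kcal/mol; both barriers are in electronic energy in the gas phase. Its partner gives a barrier that comes to 9.1 kcal/mol above the separated molecules, in electronic energy at PBE0-D3(BJ)/def2-TZVP//B3LYP-D3(BJ)/def2-SVP in the gas phase. The step then has a reaction energy that comes to -52.5 kcal/mol between the separate, relaxed molecules of the two sides, in electronic energy at PBE0-D3(BJ)/def2-TZVP//B3LYP-D3(BJ)/def2-SVP in the gas phase. From B3LYP-D3(BJ)/def2-SVP to PBE0-D3(BJ)/def2-TZVP//B3LYP-D3(BJ)/def2-SVP the barrier, counted from the separated molecules, falls by 1.3 kcal/mol; both barriers are in electronic energy in the gas phase.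

The same two basis sets return with ωB97X-D/def2-SVP and ωB97X-D/def2-TZVP. The calculation now arrives at a barrier that comes to 14.0 kcal/mol above the separated molecules, in electronic energy at ωB97X-D/def2-SVP//B3LYP-D3(BJ)/def2-SVP in the gas phase. With it goes a reaction energy that comes to -48.1 kcal/mol between the separate, relaxed molecules of the two sides, in electronic energy at ωB97X-D/def2-SVP//B3LYP-D3(BJ)/def2-SVP in the gas phase. From B3LYP-D3(BJ)/def2-SVP to ωB97X-D/def2-SVP//B3LYP-D3(BJ)/def2-SVP the barrier, counted from the separated molecules, rises by 3.6 kcal/mol; both barriers are in electronic energy in the gas phase. The closing single point yields a barrier that comes to 16.5 kcal/mol above the separated molecules, in electronic energy at ωB97X-D/def2-TZVP//B3LYP-D3(BJ)/def2-SVP in the gas phase. For the two sides it gives a reaction energy that comes to -44.1 kcal/mol between the separate, relaxed molecules of the two sides, in electronic energy at ωB97X-D/def2-TZVP//B3LYP-D3(BJ)/def2-SVP in the gas phase. From B3LYP-D3(BJ)/def2-SVP to ωB97X-D/def2-TZVP//B3LYP-D3(BJ)/def2-SVP the barrier, counted from the separated molecules, rises by 6.1 kcal/mol; both barriers are in electronic energy in the gas phase.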